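Put yourself where the forecaster stood. It could see the structures, the bonds that change, the level and the medium, and it could see no number from the calculation. You get the same drawing: `C1(=O)C=C(NC(CCC)=O)C(=O)c2c1ccc(n2)[CH:9]=[O:8].O=[C:5]([OH:3])[C@@H]1CCC[N:1]1[C:6]1=[CH:11]CCCC1>>[C@@H:9]([C@@H:11]1CCCC/[C:6]1=[N+:1]1\[C@@H](CCC1)[C:5]([O-:3])=O)([OH:8])c1ccc2c(n1)C(=O)C(NC(=O)CCC)=CC2=O`.

What happens here is an addition of a proline enamine to an aldehyde.

What can you read off? On the left stand the substrate and the cyclohexanone proline enamine. The substrate carries its aldehyde group, C9 and O8, on a ring that holds a nitrogen. In the enamine, N1 is bonded to C6, C6 is double-bonded to C11, and the acid group holds H3 on O3. Which bonds change as drawn? Two bonds form, C9-C11 and O8-H3, and H3-O3 breaks. C6-C11 falls to a single bond, N1-C6 rises to a double bond, and C9-O8 becomes single.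

How high should the barrier be? The forecaster reasoned that the ring nitrogen and the quinone carbonyls withdraw density from C9. It expected a lower barrier for this reason than for a simple aromatic aldehyde. It argued that the product in the gas phase has separated iminium and carboxylate charges, which should count against the step. It judged the contact between acid and carbonyl in the reactants to be favourable too. From this balance the forecaster inferred a figure for the barrier.

And the proton? The forecaster pictured H3 short of the midpoint between O3 and O8 in an early transition state. It reasoned that the carboxylate becomes a good leaving base only as the iminium develops. It argued that O8 becomes basic only as the new carbon-carbon bond forms. H3-O3 should therefore be stretched beyond a normal acid hydroxyl length, and O8-H3 should be short.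

Now, what does the calculation give you?

OrbMol v2 (a neural network potential) provided both geometries and energies.

Values are gas-phase free energy (low modes after Grimme, 1 atm and 298 K), counted from the complex of the two partners.

Ask how high the step is. The step has a barrier that comes to 13.7 kcal/mol. The start is one located arrangement of the partners, in one conformer, which need not be the lowest.

The blind forecast of 11.0 kcal/mol for the barrier was 2.7 kcal/mol too low.

And the balance of the reaction? The step carries a -2.8 kcal/mol reaction energy from the first minimum to the last.

Turn to the geometry. The bond between the two partners gives C9-C11 at 1.98 Å at the saddle, to be read against C9-C11 measuring 1.56 Å at the product end.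

The Wiberg bond orders were taken from GFN2-xTB.

What does that measure say of the saddle point? The new carbon-carbon link has C9-C11 with a bond order of 0.43 at the transition state. Within the enamine you find C6-C11 with a bond order of 1.29 and N1-C6 with a bond order of 1.38. The aldehyde group has C9-O8 with a bond order of 1.43, and the acid group has O3-C5 with a bond order of 1.25. Around H3 stand O8-H3 with a bond order of 0.16 and H3-O3 with a bond order of 0.68.

Now the distances around H3. For the bond that forms on O8, compare O8-H3 measuring 0.98 Å at the path's product end with O8-H3 of length 1.51 Å in the transition state.

The forecast of 1.33 Å for O8-H3 came out 0.18 Å too short.

Where does the bond to O3 stand? Compare H3-O3 measuring 0.98 Å in the path's first minimum with an H3-O3 length of 1.03 Å at the transition state.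

The forecast of 1.12 Å for H3-O3 lay 0.09 Å too long. The potential was trained to match ωB97M-V in def2-TZVPD. The energy of the saddle point was lowered by three tenths of a kcal/mol, to match DFT on similar steps.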